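Notes to self, reading the drawn structures: `c1(/[CH:3]=[CH:2]/S(=O)(=O)Cc2ccc(OC)cc2)cc(cc(C)c1)C.[cH:7]1[cH:5][cH:6][cH:4]o1>>c1(ccc(CS(=O)(=O)[C@H:2]2[C@@H:7]3[CH:5]=[CH:6][C@H:4]([C@@H:3]2c2cc(cc(c2)C)C)O3)cc1)OC`. C2 carries the sulfonyl group, whose sulfur also bears a methylene linked to a methoxy-substituted benzene ring. C3 carries the dimethylphenyl ring. In the furan, C4 and C7 each sit next to the ring oxygen, and C5 and C6 are the two remaining ring carbons. C3-C4 forms and C2-C7 forms, so an oxygen-bridged ring system appears in the product, with a double bond drawn between C5 and C6, while C2-C3, C4-C6 and C5-C7 drop to single bonds.

In kind, the step is a Diels-Alder reaction.

The forecaster was given the drawings, the changing bonds, the method and the questions, but no number. The forecaster reasoned that the furan would make a poor diene because the step would give up its aromatic stabilisation. It judged the sulfonyl group a weaker pi acceptor than a carbonyl or cyano group. It argued that the aryl group on C3 would reduce reactivity because its conjugation with the alkene would be lost at the transition state.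

On the geometry, the forecaster reasoned that the sulfonyl group would make C3 the electrophilic end, so that the furan carbon C4 should bond there first. The forecaster expected the sulfonyl group to stabilise charge building on C2 and to hold C2 back from C7. It thought the aryl group on C3 would work partly against this, so the asynchrony should be moderate. It expected C3-C4 to be the shorter forming bond and C2-C7 the longer one. A neural network potential named OrbMol v2 yielded the geometries and energies. The potential mimics ωB97M-V/def2-TZVPD. Energies and geometries both include a correction from a small network taught on like steps at the potential's target DFT level.

Now the saddle point. The computed structure has a C3-C4 distance of 2.11 Å and C2-C7 at 2.13 Å in the transition state. On the forming bond at C4: the guess of 2.10 Å for C3-C4 was 0.01 Å too short. The guess of 2.32 Å for C2-C7 lay 0.19 Å too long.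

How far have the bonds changed there? GFN2-xTB yielded the Wiberg bond orders and the charges. The two new contacts show a C3-C4 bond order of 0.35 in the transition structure and a C2-C7 bond order of 0.36. The bond between the two alkene carbons has a C2-C3 bond order of 1.44. Around the furan ring the calculation returns a C4-C6 bond order of 1.31, a C6-C5 bond order of 1.55 and a C5-C7 bond order of 1.31.

Which partner gives electrons? The furan has given up electron density at the saddle point, and the substrate has taken up electron density at the transition state.

Next, the energies.

Energies are gas-phase electronic energy, measured from the partners' complex.

How high is the step? The climb comes out as a barrier of 21.0 kcal/mol. The blind guess of 28.0 kcal/mol for the barrier proved 7.0 kcal/mol too high. The start is one located arrangement of the partners, in one conformer, which need not be the lowest.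

And the product side? It comes with a -9.9 kcal/mol reaction energy, from one end of the path to the other. The sulfonyl group on the alkene lies away from the diene (exo), and the other approach is not told here.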